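Before any number, what does the drawing itself establish? The step as drawn: `O=C1C[C@@H]2[C@@](O1)(CC(=O)O)[C@H]1Oc3cc([c:4]c(OC[CH:5]=[CH2:2])c3C[C@H]1O2)O>>C1Oc2c3C[C@H]4O[C@@H]5CC(=O)O[C@@]5([C@H]4Oc3cc([c:4]2[C@H:5]1[CH2:2])O)CC(O)=O`. C4 is a carbon of the benzene ring, it bears no hydrogen, and it carries the radical. One ring neighbour of C4 bears the hydroxyl group; the other bears the allyl ether oxygen. From that oxygen the chain runs through a methylene group to C5, which is double-bonded to the terminal C2. The lactone and the carboxylic acid side chain belong to the other rings, and neither is bonded to a reacting atom.

As drawn, the step is an attack of an aryl radical on an allyl group that closes a five-membered ring.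

What must change? C5-C4 forms, and C2-C5 becomes single. In the product, C2 is a methylene group that carries the radical and hangs on C5.

Two things remain open. How close are C4 and C5 at the saddle, and how much has the double bond stretched there? The transition state has C5-C4 at 2.32 Å in the transition structure, beside a C2-C5 distance of 1.34 Å at the saddle point. Those values mean little alone, and a sceptic asks for the references. The computation gives C2-C5 of length 1.32 Å at the path's start and C2-C5 at 1.48 Å at the product end. The new bond stands at C5-C4 at 1.51 Å in the path's last minimum.

What is the barrier, and where does the step finish? For the energies, the scale is gas-phase electronic energy, from the starting minimum. Both geometries and energies are those of a neural network potential named OrbMol v2. The climb comes out as a barrier of 1.7 kcal/mol. For the finish, the calculation shows a -36.5 kcal/mol reaction energy from the first minimum to the last. The path began from a single starting conformer. The potential was trained to match ωB97M-V with def2-TZVPD.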